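`CN[C:1](=[O:2])[N:5](C)[CH3:4]`

O2-C4 to make and N5-C4 to break: those are the two bonds to keep an eye on in `CN[C:1](=[O:2])[N:5](C)[CH3:4]>>CN/[C:1]([O:2][CH3:4])=[N:5]\C`. The class of this step gathers steps that start from one molecule, drawn from two public data sets and recomputed at one level, in each of which, as here, a carbon-oxygen bond forms, a carbon-nitrogen bond breaks, a carbon-nitrogen single bond becomes a double bond and a carbon-oxygen double bond becomes a single bond. The sorting looks at the changing bonds and at which of them share an atom, at nothing beyond in the molecule; the members hold up to 10 non-hydrogen atoms.

The reactant is trimethylurea, an open chain with no ring, and the product is an isomer of it; neither side has a formal charge drawn. C1 is the carbonyl carbon, double-bonded to O2 and bearing two nitrogens: a methylamino nitrogen with its N-H bond, and N5, the dimethylamino nitrogen. N5 carries two methyl groups, and C4 is the labelled one of that pair. In the reactant, O2 is bonded to C1 alone, and the path from O2 to C4 runs through C1 and N5. So C4 trades N5 for O2 within one molecule. O2-C4 forms and N5-C4 breaks, C1-N5 rises to a double bond, and C1-O2 drops to a single bond. At the saddle point the reacting atoms C1, O2, C4 and N5 form a ring of four atoms. New in the product, an isourea, are the methoxy group on C1, with O2 now bearing C4, and the double bond between C1 and N5, with N5 now bearing one methyl group.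

Measured from the minimum at the reactant end of the path, the two barriers share one level, B3LYP-D3(BJ)/def2-SVP, which also gave geometries and harmonic frequencies; the gas counts as ideal, 1 atm, 298.15 K; in this class one molecule passes through the saddle point. A Gibbs free energy of activation adds to the electronic barrier the changes in zero-point energy, thermal enthalpy and, times minus the temperature, entropy. This step's barrier: 75.7 kcal/mol in electronic energy, 73.2 kcal/mol in free energy; the correction is -2.5 kcal/mol. 111 steps of the class are counted: their median correction is -2.3 kcal/mol, and four of five run from -3.1 kcal/mol to -1.1 kcal/mol; this step's correction lies inside that range. A margin of 1.2 kcal/mol around the electronic barrier less 2.3 kcal/mol took in at least four in five of these steps: keep it for a further step. Applied here the rule yields 73.4 kcal/mol, the calculation 73.2 kcal/mol; that leaves 0.2 kcal/mol, which is inside the margin.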